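Picture what the forecaster had on the desk: the reactant `N[C:1](=O)[O:7]C[CH:3]=[CH2:8]`, the product `N[C:1](=O)[CH2:8][CH:3]1C[O:7]1`, the list of bonds that change, and the name of the method. What was missing? Every number of the calculation.

Read the structures yourself before we hear the forecast. In the reactant, C1 carries an amino group and a carbonyl oxygen and is bonded to O7. O7 is joined through a methylene group to C3, and C3 is doubly bonded to C8. In the product, C1 keeps its amino group and its carbonyl oxygen but is now attached to C8. O7 sits in a three-membered ring with C3 and that same methylene carbon. So C1-C8 forms, C3-O7 forms, C1-O7 breaks, and C3-C8 drops to a single bond. The reacting atoms C1, O7, C3 and C8 make a ring of four atoms at the saddle point.

How did the forecaster reason about the barrier? The forecaster reasoned that the carbamate group of the reactant is stabilised by delocalisation, and that the product would give this up for a plain amide and a small ring. It reasoned that neither the double bond nor C1 would push the reaction along, and that the gas phase should offer no help to any charge that builds up. From this the forecaster concluded that the product would lie above the reactant, and that the barrier should be that of an uncatalysed thermal rearrangement. The forecaster expected a late transition state on the same grounds. For the two new bonds, the forecaster pictured C1-C8 as advanced but still stretched, and it expected C3-O7 to be further from its final length.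

Now the calculation, geometry first. The saddle point shows 1.94 Å for C1-C8 and 1.98 Å for C3-O7 and 1.89 Å for C1-O7 at the transition state. How far has each bond come? A word on the measure: bond orders are Wiberg bond orders in the IAO basis and charges are IAO charges, at B3LYP-D3(BJ)/def2-SVP on the data set's geometries. On the two new bonds: C1-C8 stands at 49% of its change in bond order at the transition state, and C3-O7 stands at 36% of its change in bond order. On the bond that breaks: C1-O7 stands at 60% of its change in bond order. The calculation also gives a bond order of 1.36 for C3-C8. Over the whole set, the three forming and breaking bonds have made 48% of their change in bond order on average.

Next come the energies, and you need the convention for them: unless something else is named, an energy here is an electronic energy at B3LYP-D3/TZVP in the gas phase, and a barrier is counted from the reactant as the data set optimised it on its own. The energies are the RGD1 data set's own, at B3LYP-D3/TZVP; the set assigned the saddle point to this reaction with a trained classifier and reports no path followed from it at a DFT level; bond orders and charges are ours, at B3LYP-D3(BJ)/def2-SVP on the data set's geometries. How high is the climb? The calculation gives a barrier of 75.7 kcal/mol in electronic energy at B3LYP-D3/TZVP in the gas phase (above the reactant as the data set optimised it on its own). For the balance of the two sides it gives a reaction energy of 16.4 kcal/mol in electronic energy at B3LYP-D3/TZVP in the gas phase (between the molecules of the two sides, each as the data set optimised it on its own). For the back reaction it gives a reverse barrier of 59.3 kcal/mol in electronic energy at B3LYP-D3/TZVP in the gas phase (above the product as the data set optimised it on its own).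

Now go through the guesses one at a time. On the barrier: the blind forecast of 55.0 kcal/mol for the barrier in electronic energy at B3LYP-D3/TZVP in the gas phase (above the reactant as the data set optimised it on its own) came out 20.7 kcal/mol too low. On the character of the saddle point: the blind forecast that the transition state would be late does not hold: the transition state is central. On the new carbon-carbon bond: the blind forecast of 2.10 Å for C1-C8 at the transition state came out 0.16 Å too long. On the new carbon-oxygen bond: the forecast of 1.95 Å for C3-O7 came out 0.03 Å too short, which counts as a hit.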